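I start from the drawing: `CO[C:4]1=[C:2](c2ccncc2)[CH2:8][S:5](=O)(=O)[CH2:6]1>>CO[C:4]([C:2](c1ccncc1)=[CH2:8])=[CH2:6].O=[S:5]=O`. The methoxy group sits on C4. The pyridyl ring sits on C2. C2 and C4 share the ring double bond. C8 is a methylene next to C2, and C6 is a methylene next to C4. Both methylenes are bonded to S5, which carries two oxygens. The ring as drawn has five atoms.

Now the bonds. C8-S5 breaks. C6-S5 breaks. C8-C2 rises to a double bond. C4-C6 rises to a double bond. C2-C4 drops to a single bond. As drawn, from left to right, this step is a cheletropic loss of sulfur dioxide from a 3-sulfolene to a diene.

The forecaster reasoned that two bonds to sulfur would weaken before the diene gained its conjugation. The forecaster reasoned that the methoxy group and the pyridyl ring would ease the climb somewhat. The forecaster judged the barrier to lie somewhat below that of the bare ring.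

The forecaster reasoned that character on C6 would spread over C4 to C2, where the pyridyl ring could accept it. Character on C8 would end at C4, where the methoxy group should help less. The forecaster expected C6-S5 to lengthen first, with C8-S5 following. The forecaster reasoned that the transition state should be central, with bond cleavage and diene formation in balance. It expected a single concerted stage with no intermediate.

Before any energy I fix the terms. The level is B3LYP-D3(BJ)/def2-SVP in the gas phase and the energies are given in electronic energy, unless something else is named; a barrier is counted from the minimum at the reactant end of the path. The charges are IAO charges and the bond orders are of Wiberg's kind, in the IAO basis.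

The bonds to watch are C8-S5 and C6-S5. At 50% of the stretch of the path in which the bonds change the electronic energy at B3LYP-D3(BJ)/def2-SVP in the gas phase is 19.9 kcal/mol above the minimum at the reactant end of the path, with C8-S5 at 2.36 Å (bond order 0.34), C6-S5 at 2.08 Å (0.51).

Where does the transition state lie? The transition state lies at 51% of the stretch of the path in which the bonds change. The blind forecast that the transition state would be central holds: judged by how far the bond changes have come, the transition state is central.

How high is the climb? The calculation gives a barrier in electronic energy above the minimum at the reactant end of the path at B3LYP-D3(BJ)/def2-SVP in the gas phase that comes to 19.9 kcal/mol. Beside it stands a barrier in electronic energy above the minimum at the reactant end of the path at ωB97M-V/def2-TZVP//B3LYP-D3(BJ)/def2-SVP in the gas phase that comes to 32.0 kcal/mol. On the height: the blind forecast of 31.0 kcal/mol for the barrier in electronic energy above the minimum at the reactant end of the path at B3LYP-D3(BJ)/def2-SVP in the gas phase was 11.1 kcal/mol too high.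

What is the sequence of C8-S5 and C6-S5? C8-S5 reaches half of its change at 45% of the stretch of the path in which the bonds change, and C6-S5 reaches half of its change at 59% of that stretch. The blind forecast that C6-S5 would change before C8-S5 along the path has the numbers leaning against it: they put C8-S5 ahead, though not by enough on every measure for a firm call.

Back to C8-S5 and C6-S5. At 99% of the stretch of the path in which the bonds change the electronic energy at B3LYP-D3(BJ)/def2-SVP in the gas phase is 7.3 kcal/mol above the minimum at the reactant end of the path, with C8-S5 at 2.87 Å (bond order 0.04), C6-S5 at 2.60 Å (0.13).

At 99% of that stretch the path is not yet at its end: the energy there lies 10.5 kcal/mol above the minimum at the product end of the path. The step comes with a -3.2 kcal/mol reaction energy in electronic energy between the minima at the two ends of the path at B3LYP-D3(BJ)/def2-SVP in the gas phase.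

How many stages does the path run in? The blind forecast that the path would run in one stage holds: the path runs in one stage. Oxidised sulfur needs a larger basis than def2-SVP. With the geometries unchanged, a better level, ωB97M-V/def2-TZVP, gives this step a reaction energy of +10.4 kcal/mol. In electronic energy the step is therefore uphill, not downhill.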